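`CC(=O)/[CH:5]=[CH:7]/[CH:4]=[CH2:8].c1coc(C[CH:2]=[O:9])c1`

The bonds we have to make are C5-C2 and C8-O9, and the reaction on the board is `CC(=O)/[CH:5]=[CH:7]/[CH:4]=[CH2:8].c1coc(C[CH:2]=[O:9])c1>>CC(=O)[C@H:5]1[CH:7]=[CH:4][CH2:8][O:9][C@H:2]1Cc1ccco1`. As drawn, from left to right, this step is a hetero-Diels-Alder reaction of a diene with a heterodienophile. Let us read the structures slowly. The open chain carries an acetyl group on C5, and its four carbons C5, C7, C4 and C8 run from that group out to a methylene end. In the second molecule, C2 is the aldehyde carbon, double-bonded to O9 and joined through a methylene group to a furan ring. In the product, a ring of six atoms is drawn: C5, C7, C4, C8, O9 and C2. C5-C7, C4-C8 and C2-O9 each drop to a single bond, and C7-C4 rises to a double bond.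

We take our geometries from B3LYP-D3(BJ)/def2-SVP: the saddle point and the minima on both sides are optimised there, in the gas phase. Every other level we bring in is a single point on those geometries. At the saddle point the reacting atoms form a ring of six atoms, and its shape is endo, with the acetyl carbonyl group s-cis to the C5-C7 double bond. How high is the barrier for this one saddle point? And what does each other level do to that number? Our convention comes first: unless something else is named, barriers are counted from the separated molecules and given in electronic energy, in the gas phase, at B3LYP-D3(BJ)/def2-SVP.

We begin with the dispersion term itself: at B3LYP-D3(BJ)/def2-SVP, in electronic energy, the D3(BJ) dispersion term lowers the barrier, counted from the separated molecules, by 12.9 kcal/mol. Now we keep that term and swap the basis set. Set against B3LYP-D3(BJ)/def2-SVP, B3LYP-D3(BJ)/6-31G(d)//B3LYP-D3(BJ)/def2-SVP moves the barrier, counted from the separated molecules, by 0.7 kcal/mol: the two values count as about the same; both barriers are in electronic energy in the gas phase. Next we take the dispersion term away on that basis set. Set against B3LYP-D3(BJ)/def2-SVP, B3LYP/6-31G(d)//B3LYP-D3(BJ)/def2-SVP raises the barrier, counted from the separated molecules, by 12.2 kcal/mol; both barriers are in electronic energy in the gas phase. Then we turn to another functional with another basis set. Set against B3LYP-D3(BJ)/def2-SVP, M06-2X/6-311+G(d,p)//B3LYP-D3(BJ)/def2-SVP raises the barrier, counted from the separated molecules, by 3.1 kcal/mol; both barriers are in electronic energy in the gas phase. One more name goes on the board. Set against B3LYP-D3(BJ)/def2-SVP, ωB97X-D/def2-TZVP//B3LYP-D3(BJ)/def2-SVP raises the barrier, counted from the separated molecules, by 7.4 kcal/mol; both barriers are in electronic energy in the gas phase.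

With the shifts written down, we turn to the barriers themselves, in the same order. At the head of the column stands a barrier of 17.4 kcal/mol at B3LYP-D3(BJ)/def2-SVP in the gas phase, in electronic energy, above the separated molecules. Beside it we write a barrier of 30.3 kcal/mol at B3LYP/def2-SVP//B3LYP-D3(BJ)/def2-SVP in the gas phase, in electronic energy, above the separated molecules. Then comes a barrier of 16.7 kcal/mol at B3LYP-D3(BJ)/6-31G(d)//B3LYP-D3(BJ)/def2-SVP in the gas phase, in electronic energy, above the separated molecules. The next entry is a barrier of 29.6 kcal/mol at B3LYP/6-31G(d)//B3LYP-D3(BJ)/def2-SVP in the gas phase, in electronic energy, above the separated molecules. For the third functional the calculation has a barrier of 20.5 kcal/mol at M06-2X/6-311+G(d,p)//B3LYP-D3(BJ)/def2-SVP in the gas phase, in electronic energy, above the separated molecules. The column closes with a barrier of 24.8 kcal/mol at ωB97X-D/def2-TZVP//B3LYP-D3(BJ)/def2-SVP in the gas phase, in electronic energy, above the separated molecules.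

Now the other end of the step: where does the product lie against the two reactants, level by level, in the same order? We write down a -23.7 kcal/mol reaction energy at B3LYP-D3(BJ)/def2-SVP in the gas phase, in electronic energy, between the separate, relaxed molecules of the two sides and a -14.6 kcal/mol reaction energy at B3LYP/def2-SVP//B3LYP-D3(BJ)/def2-SVP in the gas phase, in electronic energy, between the separate, relaxed molecules of the two sides. Then come a -23.3 kcal/mol reaction energy at B3LYP-D3(BJ)/6-31G(d)//B3LYP-D3(BJ)/def2-SVP in the gas phase, in electronic energy, between the separate, relaxed molecules of the two sides and a -14.2 kcal/mol reaction energy at B3LYP/6-31G(d)//B3LYP-D3(BJ)/def2-SVP in the gas phase, in electronic energy, between the separate, relaxed molecules of the two sides. The board closes with a -27.1 kcal/mol reaction energy at M06-2X/6-311+G(d,p)//B3LYP-D3(BJ)/def2-SVP in the gas phase, in electronic energy, between the separate, relaxed molecules of the two sides and a -24.2 kcal/mol reaction energy at ωB97X-D/def2-TZVP//B3LYP-D3(BJ)/def2-SVP in the gas phase, in electronic energy, between the separate, relaxed molecules of the two sides.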